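In `C/[N:7]=[CH:1]/[N-:8][N+:9]#[C:6]c1cccc(F)c1>>C[n:7]1[cH:1][n:8][n:9][c:6]1-c1cccc(F)c1`, a methyl group sits on N7 and a phenyl ring carrying fluorine at a meta position sits on C6, and these two atoms are the termini of an open chain of five atoms. As drawn, from left to right, this step is a ring closure of an N-imidoyl nitrile imine to a 4H-1,2,4-triazole. The reactant `C/[N:7]=[CH:1]/[N-:8][N+:9]#[C:6]c1cccc(F)c1` is a single open-chain molecule, and its chain runs from N7 through C1, N8 and N9 to C6. N7 is joined to C1 by a double bond, and C1 carries the one hydrogen of the chain. Single bonds link C1 to N8 and N8 to N9. N8 bears a formal negative charge, N9 bears a formal positive charge, and N9 is joined to C6 by a triple bond. The new bond C6-N7 forms between the termini of the chain. In the same step, C1-N7 drops to a single bond, N8-C1 rises to a double bond, and C6-N9 drops from a triple to a double bond. The formal charges on N8 and N9 are gone in the product `C[n:7]1[cH:1][n:8][n:9][c:6]1-c1cccc(F)c1`, a neutral five-membered ring in which N7 now bears three single bonds and C6 bears the aryl group beside the new bond. Both barriers start from the reactant at its lowest located minimum; B3LYP-D3(BJ)/def2-SVP is the level of geometries, harmonic frequencies and energies alike; the gas is ideal, 1 atm, 298.15 K; in this class one molecule passes through the saddle point. A free energy of activation holds more than the electronic barrier: the changes in zero-point energy and thermal enthalpy, and the entropy change times minus the temperature. This step's barrier goes from 5.9 kcal/mol in electronic energy to 6.3 kcal/mol in free energy: by +0.4 kcal/mol. One molecule keeps its translation and nearly all its rotation: the entropy term alone comes to +1.4 kcal/mol. A median correction of +0.6 kcal/mol comes from 65 counted steps of the class; the range 0.0 kcal/mol to +1.2 kcal/mol covers four of five; the step told here lies inside that range. To estimate a further step of this class, add 0.6 kcal/mol to its electronic barrier and expect to be within 0.6 kcal/mol, as for at least four in five counted steps. Here: 6.5 kcal/mol by the sum, 6.3 kcal/mol by the calculation: 0.2 kcal/mol apart, inside the margin.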